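In `COC(=O)C[C:7]1=[CH:9][C@H:1](C)[O:6][C:3](=O)[CH2:2]1>>COC(=O)C[C:7](/[CH:9]=[CH:1]/C)=[CH2:2].O=[C:3]=[O:6]`, which bonds have to be made and broken?

The step drawn here, read from left to right, is a retro-hetero-Diels-Alder loss of carbon dioxide from a 3,6-dihydro-2-pyranone to a diene. Two bonds have to break, C2-C3 and C1-O6, and no new bond joins two atoms that were apart. The reactant is a six-membered ring that runs C1, O6, C3, C2, C7, C9. C3 is a carbonyl carbon, bonded to O6 in the ring and to the methylene carbon C2. C1 carries a methyl group and one hydrogen and is a stereocentre. C7 carries a side chain, a methylene linked to a methyl ester, and is joined by the ring's double bond to C9, which bears one hydrogen. On the product side, C3 departs with O6 and its carbonyl oxygen as carbon dioxide, and O6-C3 rises to a double bond. The four ring carbons C2, C7, C9 and C1 make up the diene: C2-C7 rises to a double bond, C9-C1 rises to a double bond, and C7-C9 drops to a single bond. C2 is a terminal methylene in the diene, and across C9-C1 the methyl group on C1 is drawn trans to C7.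

No structure was relaxed in a solvent model: each such model acts on the gas-phase geometries as they are; barriers are told in electronic energy, at B3LYP-D3(BJ)/def2-SVP; barriers are heights above the reactant at its lowest located minimum. In a conductor-like polarizable continuum model of acetonitrile this step's barrier is 31.1 kcal/mol; in the SMD (solvation model based on density) continuum model of acetonitrile it is 31.5 kcal/mol; the shift with the change of model is +0.4 kcal/mol. Among the steps counted for the class, 493 in all, the median of the shifts is +0.7 kcal/mol, and +0.3 kcal/mol to +1.1 kcal/mol is the span of eight in ten; this step is one of the counted; it lies within that span. Where a further step of this class comes in, to get the barrier in the SMD model of acetonitrile, add 0.7 kcal/mol to the one in the conductor-like model of acetonitrile, the margin being 0.4 kcal/mol, the farthest that the span runs from its median; no error of a continuum model is in that margin, only the spread of the shift; with 0.4 kcal/mol of margin on 0.7 kcal/mol, eight cases of ten share the sign of the shift, while its size runs from +0.3 kcal/mol to +1.1 kcal/mol. For the step at hand, 31.1 kcal/mol plus 0.7 kcal/mol gives 31.8 kcal/mol; in the SMD model of acetonitrile the calculation finds 31.5 kcal/mol; the two lie 0.3 kcal/mol apart, inside the margin; the barrier in the conductor-like model of acetonitrile, left as it is, lies 0.4 kcal/mol from the value computed in the SMD model of acetonitrile.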